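Notes to self on this cycloaddition, starting from the drawings. The diene is `CC(=O)O/[CH:2]=[CH:5]/[CH:4]=[CH2:7]`: an acetoxy group hangs on C2 through its oxygen, and the other terminus, C7, is a plain methylene end. The dienophile is `C/[CH:1]=[CH:6]/C#N`, with a methyl group on C1 and a cyano group on C6. The product `CC(=O)O[C@H:2]1[CH:5]=[CH:4][CH2:7][C@H:6](C#N)[C@H:1]1C` is a cyclohexene. C7-C6 forms and C2-C1 forms. C4-C5 rises to a double bond. C7-C4 drops to a single bond, C5-C2 drops to a single bond, and C6-C1 drops to a single bond. At the saddle point the reacting atoms form a ring of six, and the path treated is the exo one.

What would one say about the energies from the structures alone? The forecaster reasoned that the oxygen on the diene and the cyano group on the dienophile should both help the reaction. It thought that the methyl group and the double substitution of the alkene would slow things slightly, so a middling barrier was expected. For the reaction energy the forecaster argued that trading two pi bonds for two sigma bonds should release a good deal of energy. It reasoned that the substituted ring carbons would take some of that back.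

Now the numbers, with the convention fixed: energies are given in electronic energy at ωB97M-V/def2-TZVP//B3LYP-D3(BJ)/def2-SVP in the gas phase, unless something else is named, and a barrier is counted from the separated molecules. For this saddle point the calculation gives a barrier in electronic energy above the separated molecules at ωB97M-V/def2-TZVP//B3LYP-D3(BJ)/def2-SVP in the gas phase that comes to 19.9 kcal/mol. The blind forecast of 20.5 kcal/mol for the barrier in electronic energy above the separated molecules at ωB97M-V/def2-TZVP//B3LYP-D3(BJ)/def2-SVP in the gas phase came out 0.6 kcal/mol too high, which counts as a hit. The product side comes with a reaction energy in electronic energy between the separate, relaxed molecules of the two sides at ωB97M-V/def2-TZVP//B3LYP-D3(BJ)/def2-SVP in the gas phase that comes to -46.1 kcal/mol. On that quantity, the blind forecast of -35.0 kcal/mol for the reaction energy in electronic energy between the separate, relaxed molecules of the two sides at ωB97M-V/def2-TZVP//B3LYP-D3(BJ)/def2-SVP in the gas phase came out 11.1 kcal/mol too high.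

Next question: from where is the climb counted? The two partners can form a complex on the way in, and from there the same saddle point shows a barrier in electronic energy above the complex of the two partners at ωB97M-V/def2-TZVP//B3LYP-D3(BJ)/def2-SVP in the gas phase that comes to 22.3 kcal/mol. At the geometry's own level, counted from the complex of the two partners the barrier in electronic energy at B3LYP-D3(BJ)/def2-SVP in the gas phase is 3.8 kcal/mol higher than counted from the separated molecules. One caution: in a basis of this size each partner borrows the other's basis functions once the two are close, which lowers the complex and the transition state by a few kcal/mol against the separated molecules (basis-set superposition).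

Then the level, keeping the geometries as they are: the barrier in electronic energy above the separated molecules in the gas phase, always with the saddle point and the minima on both sides as optimised at B3LYP-D3(BJ)/def2-SVP, comes to 13.8 kcal/mol at B3LYP-D3(BJ)/def2-SVP, 19.2 kcal/mol at M06-2X/def2-TZVP, 21.4 kcal/mol at ωB97X-D/def2-TZVP and 19.9 kcal/mol at ωB97M-V/def2-TZVP. Written as shifts, set against B3LYP-D3(BJ)/def2-SVP, M06-2X/def2-TZVP//B3LYP-D3(BJ)/def2-SVP raises the barrier, counted from the separated molecules, by 5.4 kcal/mol, both in electronic energy in the gas phase. Likewise, set against B3LYP-D3(BJ)/def2-SVP, ωB97X-D/def2-TZVP//B3LYP-D3(BJ)/def2-SVP raises the barrier, counted from the separated molecules, by 7.6 kcal/mol, both in electronic energy in the gas phase.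

The medium closes the notes. For the first continuum, going from the gas phase to a conductor-like polarizable continuum model of toluene at B3LYP-D3(BJ)/def2-SVP, in electronic energy, moves the barrier, counted from the separated molecules, by 0.4 kcal/mol, which counts as about the same. For the second, going from the gas phase to a conductor-like polarizable continuum model of acetonitrile at B3LYP-D3(BJ)/def2-SVP, in electronic energy, moves the barrier, counted from the separated molecules, by 0.6 kcal/mol, which counts as about the same.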